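Two new bonds have to be made in `CC(=O)[CH:1]=[N+:9]=[N-:4].Clc1cccc(C[C:3]#[CH:8])c1>>CC(=O)[C@H:1]1[N:9]=[N:4][C:3](Cc2cccc(Cl)c2)=[CH:8]1`: C1-C8 and N4-C3. The drawing shows no bond that breaks outright. C1-N9 drops to a single bond and C8-C3 drops to a double bond, while N9-N4 is drawn double on both sides. C1 carries the acetyl group and one hydrogen, N9 and N4 hold the formal positive and negative charges, C8 is the terminal alkyne carbon with its hydrogen, and C3 carries the methylene group that leads to the meta-chlorophenyl ring. C1, N9 and N4 make a chain, C8 and C3 make a pair, and the two new bonds link the ends of the chain to the pair, so a five-membered ring of C1, N9, N4, C3 and C8 closes. In that ring C1 keeps the acetyl group and its hydrogen, C8 keeps its hydrogen, C3 keeps the methylene group, and the formal charges are gone. The ring also holds C3 double-bonded to C8 and N4 double-bonded to N9.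

As drawn, from left to right, this step is a 1,3-dipolar cycloaddition of a diazo compound to an alkyne.

In the calculated transition state the reacting atoms form a ring of five atoms, and the carbonyl group on C1 is s-trans.

Two conventions apply to all that comes. What follows is electronic energy at B3LYP-D3(BJ)/def2-SVP in the gas phase, with each barrier counted from the complex of the two partners, wherever nothing else is named. The bond orders are of Wiberg's kind, in the IAO basis and the charges are IAO charges.

The bonds to watch are C1-C8 and N4-C3: 4% into the stretch of the path in which the bonds change, the electronic energy at B3LYP-D3(BJ)/def2-SVP in the gas phase stands at 13.3 kcal/mol above the complex of the two partners; C1-C8 is 2.52 Å long (bond order 0.07), N4-C3 is 2.55 Å long (0.06).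

Where does the transition state lie? 32% of the stretch of the path in which the bonds change lies before the transition state.

How high does it stand? The calculation gives a 21.9 kcal/mol barrier above the complex of the two partners, in electronic energy at B3LYP-D3(BJ)/def2-SVP in the gas phase. Beside it stands a 23.7 kcal/mol barrier above the complex of the two partners, in electronic energy at ωB97M-V/def2-TZVP//B3LYP-D3(BJ)/def2-SVP in the gas phase.

What lengths do C1-C8 and N4-C3 have at the transition state? 32% into the stretch of the path in which the bonds change, the electronic energy at B3LYP-D3(BJ)/def2-SVP in the gas phase stands at 21.9 kcal/mol above the complex of the two partners; C1-C8 is 2.20 Å long (bond order 0.32), N4-C3 is 2.27 Å long (0.28).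

How far have the two forming bonds come there? Early or late is judged here by the bond orders: on average the two forming bonds have come 28% of their way at the transition state (early under 40%, late over 60%), which makes it early; the place on the way, in per cent of the stretch, is a second measure. The path has a single stage.

Then comes a point on the descent, where C1-C8 and N4-C3 can be read once more: 98% into the stretch of the path in which the bonds change, the electronic energy at B3LYP-D3(BJ)/def2-SVP in the gas phase stands at 33.3 kcal/mol below the complex of the two partners; C1-C8 is 1.53 Å long (bond order 0.99), N4-C3 is 1.56 Å long (0.99).

At 98% of that stretch the path is not yet at its end: the energy there lies 6.7 kcal/mol above the minimum at the product end of the path. The step has a reaction energy of -40.0 kcal/mol between the minima at the two ends of the path, in electronic energy at B3LYP-D3(BJ)/def2-SVP in the gas phase.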